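`C/[N:9]=[CH:1]/[CH-:8][N+:6]#[C:7]C1CCCC1`

The bond to be made is C7-N9, and the step that makes it reads `C/[N:9]=[CH:1]/[CH-:8][N+:6]#[C:7]C1CCCC1>>C[n:9]1[cH:1][cH:8][n:6][c:7]1C1CCCC1`.

As drawn, from left to right, this step is a ring closure of a C-imidoyl nitrile ylide to an imidazole.

The reactant is an open-chain species with two formal charges: N6 carries the positive one and C8, a CH carbon, the negative one. C7 is joined to N6 by a triple bond and bears a cyclopentyl group. C8 is bonded to N6 on one side and to C1 on the other, and C1, also a CH carbon, is double-bonded to N9, which carries a methyl group. The atoms that meet, C7 and N9, stand at the two ends of the sequence N9, C1, C8, N6, C7. No bond between two labelled atoms is drawn as breaking. What is gone on the product side is the triple bond C7-N6 and the double bond C1-N9 as drawn in the reactant; both atom pairs are bonded within the new ring, as is C8-C1, drawn single in the reactant. The product is a neutral imidazole with a five-membered ring. In it, N9 bears the methyl group and is bonded to C7, which bears the cyclopentyl group and is also bonded to N6.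

Each reaction energy is taken between the reactant and the product, each at its lowest located minimum; one set of geometries, optimised at B3LYP-D3(BJ)/def2-SVP, serves both levels; the comparison is of electronic energies in the gas phase. At B3LYP-D3(BJ)/def2-SVP this step's reaction energy is -56.6 kcal/mol; at B3LYP-D3(BJ)/def2-TZVP it is -54.0 kcal/mol; the shift is +2.6 kcal/mol. Among the 77 steps counted for this class, the same change of level shifts the reaction energy by +2.9 kcal/mol in the median, by +2.5 kcal/mol to +3.7 kcal/mol in eight of ten; this step, one of those counted, lies inside that span. On a further step of the class, the class's rule gives that step's reaction energy at B3LYP-D3(BJ)/def2-TZVP as the one at B3LYP-D3(BJ)/def2-SVP plus 2.9 kcal/mol; 0.8 kcal/mol is the margin (how far that span reaches from its median); the margin tells how well the one level can stand in for the other in this class, not how accurate either is. For this step the rule yields -56.6 kcal/mol plus 2.9 kcal/mol, that is -53.7 kcal/mol; the value computed at B3LYP-D3(BJ)/def2-TZVP is -54.0 kcal/mol; the two values lie 0.3 kcal/mol apart, inside the margin; if the 2.9 kcal/mol is left out, the gap comes to 2.6 kcal/mol. With the geometries unchanged, a better level, ωB97M-V/def2-TZVP, gives this step a reaction energy of -64.7 kcal/mol.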